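The bonds to be made and broken are named by the atom labels of `COC(=O)[c:5]1[n:8][cH:4][cH:2][n:1][n:10]1.C/[CH:6]=[CH:7]/C=O>>COC(=O)[C@:5]12[N:8]=[CH:4][C@H:2]([N:1]=[N:10]1)[C@@H:7](C=O)[C@@H:6]2C`. As drawn, from left to right, this step is a Diels-Alder reaction of an azine with an alkene. C5-C6 and C2-C7 are the new bonds of the product, and each joins a ring carbon of the azine to one end of the alkene. The azine, `COC(=O)[c:5]1[n:8][cH:4][cH:2][n:1][n:10]1`, is a six-membered ring of three nitrogen atoms and three carbon atoms, running C5, N8, C4, C2, N1, N10. C5 carries the methyl ester group and stands between N8 and N10; C2 carries a hydrogen, stands between C4 and N1, and lies across the ring from C5. The alkene, `C/[CH:6]=[CH:7]/C=O`, is a four-carbon aldehyde with its double bond at C6-C7: C6 carries the methyl group, C7 carries the formyl group, and the two are drawn trans. The product, `COC(=O)[C@:5]12[N:8]=[CH:4][C@H:2]([N:1]=[N:10]1)[C@@H:7](C=O)[C@@H:6]2C`, is a single bicyclic molecule with C5 and C2 as bridgeheads, linked by three bridges of two atoms each: N8 and C4, N10 and N1, C6 and C7. C6-C7 drops to a single bond. N10-N1 rises to a double bond, and N8-C4 rises to a double bond. C5-N10, C5-N8, N1-C2 and C4-C2 each drop to a single bond. No pair of atoms bonded in the reactants comes apart. In the product, C5 is bonded to the ester carbon, N8, N10 and C6, and C2 to its hydrogen, C4, N1 and C7. C5, C2, C6 and C7 are all drawn as stereocentres. Electronic energies in the gas phase are used throughout; a reaction energy is the difference between the separate, relaxed molecules of the two sides; both levels are run on one set of geometries, from B3LYP-D3(BJ)/def2-SVP. This step's reaction energy reads -12.2 kcal/mol at B3LYP-D3(BJ)/def2-SVP and -6.0 kcal/mol at B3LYP-D3(BJ)/def2-TZVP, a shift of +6.2 kcal/mol. Over 586 counted steps of this class, the same change of level shifts the reaction energy by +6.0 kcal/mol in the median, by +5.1 kcal/mol to +7.5 kcal/mol in eight of ten; this step is among those counted and lies inside that span. On a further step of the class, add 6.0 kcal/mol to the value at B3LYP-D3(BJ)/def2-SVP, and the result estimates its reaction energy at B3LYP-D3(BJ)/def2-TZVP, usually to within 1.5 kcal/mol (how far the span above reaches from its median); that margin is on the change of level alone. Worked on this step, -12.2 kcal/mol plus 6.0 kcal/mol makes -6.2 kcal/mol, against -6.0 kcal/mol at B3LYP-D3(BJ)/def2-TZVP, 0.2 kcal/mol away, inside the margin.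

How often such an estimate holds was counted on some computed cases of the class; for further cases it may hold less often.

For steps of this kind the more reliable ωB97M-V/def2-TZVP puts the reaction energy about 10 kcal/mol lower than B3LYP-D3(BJ)/def2-TZVP does, which would make it about -16 kcal/mol for this step.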